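Take a look at what is drawn before you think about any energy: `C[c:2]1o[c:6](C)[cH:8][cH:1]1.COC(=O)C[CH:4]=[O:5]>>COC(=O)C[C@@H:4]1[C@:2]2(C)O[C@@:6](C)([CH:8]=[CH:1]2)[O:5]1`. In `C[c:2]1o[c:6](C)[cH:8][cH:1]1`, C2 and C6 each carry a methyl group, and both are joined to the ring oxygen. C1 and C8, the two ring carbons between them, carry one hydrogen each. In `COC(=O)C[CH:4]=[O:5]`, C4 is the aldehyde carbon, doubly bonded to O5, and a methylene links it to the methyl ester group.

What must happen? Two bonds form, C2-C4 and C6-O5. C4-O5 drops to a single bond, C2-C1 and C8-C6 drop to single bonds, and C1-C8 rises to a double bond. The ring oxygen ends up as a bridge between C2 and C6.

Where is the fork, then? Both paths make the same two bonds, and they go by different names. The exo path gives `COC(=O)C[C@H]1O[C@]2(C)C=C[C@@]1(C)O2`. The endo path gives `COC(=O)C[C@H]1O[C@@]2(C)C=C[C@]1(C)O2`. You can see that the atoms are joined alike in both products, and that the two differ in their stereocentres as drawn.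

What would you expect from the structures alone? The forecaster reasoned that the methylene separates the ester group from the carbonyl, so any classical endo preference should be weak. The forecaster pictured the chain on the endo path wedged between the two ring methyl groups and the ring face. It expected more room for the chain beside the oxygen bridge on the exo path. The forecaster thought that dispersion between the chain and the ring would offset part of this. The forecaster expected that the exo transition state would lie below the endo one, and it guessed a value for the gap.

For all that comes now, energies are given in electronic energy at ωB97M-V/def2-TZVP//B3LYP-D3(BJ)/def2-SVP in the gas phase and a barrier is counted from the separated molecules, unless something else is named. On the two barriers, the blind forecast that the exo path would have the lower barrier does not hold: the barrier in electronic energy above the separated molecules at ωB97M-V/def2-TZVP//B3LYP-D3(BJ)/def2-SVP in the gas phase on the endo path, 17.9 kcal/mol, is lower than that on the exo path, 21.3 kcal/mol. The blind forecast of 1.0 kcal/mol for the gap by which the exo path would lie below the other, both barriers taken in electronic energy above the separated molecules at ωB97M-V/def2-TZVP//B3LYP-D3(BJ)/def2-SVP in the gas phase, came out 4.4 kcal/mol too large.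

Where does that leave the fork? The endo path is favoured over the exo path, of the paths computed. In the calculation, the barrier in electronic energy above the separated molecules at ωB97M-V/def2-TZVP//B3LYP-D3(BJ)/def2-SVP in the gas phase of the exo path lies 3.4 kcal/mol above that of the endo path.

Now walk up to the two saddle points, with one convention in hand: by bond order is meant the Wiberg bond order in the IAO basis, at B3LYP-D3(BJ)/def2-SVP. What do you look for at a transition state? You look at the two new bonds, C2-C4 and C6-O5. At both transition states the reacting atoms form a ring of six atoms: C2, C4, O5, C6, C8 and C1. Take the exo path: the optimised structure has C2-C4 at 1.90 Å and C6-O5 at 2.03 Å at the exo transition state. The endo structure, on its side, has C2-C4 at 1.87 Å and C6-O5 at 2.00 Å at the endo transition state.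

How do the two new bonds compare within each structure? At the exo transition state, C6-O5 is less advanced than C2-C4, and at the endo transition state, C6-O5 is less advanced than C2-C4. And where on the path do the saddle points stand? The transition state is central in both paths. Now set the two structures side by side: the two paths are about the same in the C2-C4 distance, the share of its change in bond order that C2-C4 has made and the share of its change in bond order that C6-O5 has made, all at the transition state.

What about the far end of each path, the products you saw drawn at the start? The reaction energy in electronic energy between the separate, relaxed molecules of the two sides at ωB97M-V/def2-TZVP//B3LYP-D3(BJ)/def2-SVP in the gas phase on the endo path, -3.5 kcal/mol, and that on the exo path, -4.3 kcal/mol, are about the same.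

Finally, for the method that supplied the geometries, the barrier in electronic energy above the separated molecules at B3LYP-D3(BJ)/def2-SVP in the gas phase on the endo path, 16.2 kcal/mol, is lower than that on the exo path, 20.3 kcal/mol.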